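Start with what sits at the reacting atoms in the drawing, `C[C:3](=[S:8])[O:2][c:1]1ccccc1C#N>>C[C:3]([S:8][c:1]1ccccc1C#N)=[O:2]`. C3 carries a methyl group, a double bond to S8 and a single bond to O2; O2 in turn is bound to C1, a carbon of a benzene ring. One ring neighbour of C1 bears a cyano group, the other a hydrogen. The step drawn here, read from left to right, is a 1,3 shift of an aryl group from oxygen to sulfur in O-aryl thiono compounds. The reactant is the thiono ester of acetic acid with an ortho-cyanophenyl group on oxygen, and the product is the thiol ester with that group on sulfur. C1-O2 breaks and C1-S8 forms. O2-C3 rises to a double bond and C3-S8 drops to a single bond. New in the product: S8 now bears both C3 and C1, and O2 is a carbonyl oxygen on C3 alone. Geometries from B3LYP-D3(BJ)/def2-SVP; on them electronic energies in the gas phase, barriers from the reactant at its lowest located minimum. This step's barrier reads 43.6 kcal/mol at M06-2X/def2-TZVP and 40.9 kcal/mol at ωB97M-V/def2-TZVP, a move by -2.7 kcal/mol. Its class, 253 steps computed alike, has a median of -2.6 kcal/mol for that change, with eight of ten from -2.8 kcal/mol to -2.4 kcal/mol: this step lies inside that span. The barrier at ωB97M-V/def2-TZVP of a next step computed alike is estimated by its barrier at M06-2X/def2-TZVP with the class's median added, give or take 0.2 kcal/mol: the sum lay that near in eight of ten or more of the steps counted. Before anything is added, this step's two barriers stand 2.7 kcal/mol apart; after the median is added the sum, 41.0 kcal/mol, stands 0.1 kcal/mol away, within the allowance. The 253 steps counted do not include this step.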